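I start with two molecules, `O=[N+]([O-])c1ccc(C[C:5]#[CH:3])cc1` and `C[S:8][OH:7]`, and two ways for them to join. The alkyne has its triple bond between C3 and C5. C3 is the terminal carbon and carries its own hydrogen. C5 is the inner carbon and holds the methylene group that links to the ring with the nitro group. In the other molecule, a methyl group sits on S8, S8 is bonded to O7, and O7 holds H7. I keep these labels fixed for both paths.

The fork comes down to one thing: which alkyne carbon takes sulfur, and which takes hydrogen. One path is drawn `O=[N+]([O-])c1ccc(C[C:5]#[CH:3])cc1.C[S:8][OH:7]>>C[S@:8]([C:5](Cc1ccc([N+](=O)[O-])cc1)=[CH2:3])=[O:7]`. Here C5-S8 forms, C3-H7 forms and O7-H7 breaks. Its product has sulfur on C5, and C3 ends as a terminal methylene. The rival path is drawn `O=[N+]([O-])c1ccc(C[C:5]#[CH:3])cc1.C[S:8][OH:7]>>C[S@@:8](/[CH:3]=[CH:5]/Cc1ccc([N+](=O)[O-])cc1)=[O:7]`. Here C3-S8 forms, C5-H7 forms and O7-H7 breaks. Its product has sulfur on C3, and C5 holds the former H7. Each path makes two bonds and breaks one. On both paths, C3-C5 is drawn triple in the alkyne and double in the product. O7 stays on S8 in both products, and S8-O7 goes from single to double. The ring, the nitro group and the methyl group take no part in the drawn bond changes.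

That is all the drawing tells me. Three questions stay open. How far have the changing bonds come at each transition state? How high is each barrier? What sets the two transition states apart?

I fix one convention before I go on: the charges are IAO charges and the bond orders are of Wiberg's kind, in the IAO basis, at B3LYP-D3(BJ)/def2-SVP.

I take the path with sulfur on C5. Its optimised transition state has lengths of 1.45 Å for C3-H7 and 2.37 Å for C5-S8 and 1.16 Å for O7-H7 at the transition state of the sulfur at more substituted carbon path. Three distances for three drawn changes. I note them and move on.

Now the path with sulfur on C3. The computed saddle point has lengths of 1.47 Å for C5-H7 and 2.34 Å for C3-S8 and 1.15 Å for O7-H7 at the transition state of the sulfur at less substituted carbon path. I hold the two sets of lengths side by side.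

Geometry alone leaves the second question open. I need the height of each saddle point. What follows is electronic energy at ωB97M-V/def2-TZVP on geometries from B3LYP-D3(BJ)/def2-SVP in the gas phase, with each barrier counted from the separated molecules, wherever nothing else is named. How high does each path go? Going from the sulfur at more substituted carbon path to the sulfur at less substituted carbon path raises the barrier in electronic energy above the separated molecules at ωB97M-V/def2-TZVP//B3LYP-D3(BJ)/def2-SVP in the gas phase by 4.5 kcal/mol, from 11.3 kcal/mol to 15.8 kcal/mol. I write the verdict down as the calculation has it: the sulfur at more substituted carbon path is favoured over the sulfur at less substituted carbon path, of the paths computed.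

What about the far end of each path? Both products hold the same atoms in different arrangements. Their energies come next: the reaction energy in electronic energy between the separate, relaxed molecules of the two sides at ωB97M-V/def2-TZVP//B3LYP-D3(BJ)/def2-SVP in the gas phase on the sulfur at more substituted carbon path, -31.7 kcal/mol, and that on the sulfur at less substituted carbon path, -31.6 kcal/mol, are about the same.

Now I turn to the transition states themselves. One part is shared: the two paths are about the same in the O7-H7 distance, the charge on O7 and the charge on H7, all at the transition state. I set that aside and look at what differs.

Where does H7 stand in its transfer on each path? At the transition state of the sulfur at more substituted carbon path, O7-H7 and C3-H7 are about equally far along, and O7-H7 and C5-H7 are about equally far along at the transition state of the sulfur at less substituted carbon path.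

Where does each saddle point sit along its path? I take them one at a time. The transition state of the sulfur at more substituted carbon path is central. Turning to sulfur on C3, the transition state of the sulfur at less substituted carbon path is early.

Which charges do the reacting atoms carry? I read them in the same order on both paths: C3, C5, S8. The path with sulfur on C5 shows C3 with a charge of -0.35 e at the transition state of the sulfur at more substituted carbon path, C5 with a charge of -0.03 e and S8 with a charge of 0.62 e. The path with sulfur on C3 shows C3 with a charge of -0.21 e at the transition state of the sulfur at less substituted carbon path, C5 with a charge of -0.17 e and S8 with a charge of 0.64 e.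

One last look at the two barriers: the barrier in electronic energy above the separated molecules at B3LYP-D3(BJ)/def2-SVP in the gas phase on the sulfur at more substituted carbon path, 5.1 kcal/mol, is lower than that on the sulfur at less substituted carbon path, 9.1 kcal/mol.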